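Notes to self, reading the drawing of `CN(C)C(=O)c1ccc[c:1]([N:3]=[N+:7]=[N-:9])[n:5]1`: a pyridine ring with two groups, one on each carbon flanking the ring nitrogen N5. On C1 sits the azido group, a chain of three nitrogens: N3 bonded to C1, N7 in the middle with a formal plus charge, and N9 at the end with a formal minus charge. On the other side of N5, the ring carbon bears a dimethylamide group, attached through its carbonyl carbon, with both methyl groups on the amide nitrogen. The other three ring carbons each carry a hydrogen.

The whole reaction is one step: `CN(C)C(=O)c1ccc[c:1]([N:3]=[N+:7]=[N-:9])[n:5]1>>CN(C)C(=O)c1ccc[c:1]2[n:3][n:7][n:9][n:5]12`. N5-N9 forms, joining the end of the azido chain to the ring nitrogen, so a new ring closes. No bond breaks as drawn. C1-N3, a single bond in the reactant, becomes a bond of the new ring, and its computed order goes up. N7-N9, a double bond in the azido group, also becomes a bond of the new ring, and its computed order goes down.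

The product is `CN(C)C(=O)c1ccc[c:1]2[n:3][n:7][n:9][n:5]12`, a fused bicycle with no formal charges: a five-membered ring of four nitrogens and one carbon, sharing an edge with the six-membered ring. The shared edge is the bond between C1 and N5. N3, N7 and N9 now make up the part of the new ring away from that edge. The dimethylamide group is untouched and stays on its ring carbon, which is still bonded to N5. N5 now carries N9 as well, so the amide-bearing carbon and N9 are both attached to the same ring-fusion nitrogen.

A card of this reaction's class is counted over 40 reactions that we have computed ourselves, each with a path that joins its two ends; each is, as drawn, an azide-tetrazole ring closure; all of them start from a 2-azidopyridine with a group at position 6. A barrier counts from the minimum at the reactant end of the path; all energies are electronic, at ωB97M-V/def2-TZVP//B3LYP-D3(BJ)/def2-SVP in the gas phase. Eight of ten barriers of the card lie between 19.6 kcal/mol and 22.3 kcal/mol; the median is 20.2 kcal/mol. The card's test on itself: each member is left out in turn and given the median of the others; the mean absolute error is 0.9 kcal/mol, and 88% of the estimates lie within two kcal/mol. For this reaction the estimate, the median of the other members, is 20.2 kcal/mol. The barrier from the calculation itself is 20.2 kcal/mol. This barrier lies inside the span in which eight of ten of the card's barriers lie. The estimate came out exactly right, to the tenth; the card's mean error is 0.9 kcal/mol. At the saddle point, N5-N9: between 1.89 Å and 1.98 Å in eight of ten of the card's reactions, 1.96 Å by the card's estimate, 1.97 Å in the calculation. The saddle point is early, judged by how far the bond changes have come.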